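Look first at what is drawn on the alkene. In `FC(F)(F)C(F)(F)[CH:6]=[CH2:9]` a pentafluoroethyl group sits on C6, and C9 at the other end of the double bond carries hydrogens alone. In `C[Se][CH:6]=[CH2:9]` a methylseleno group takes that same place on C6. Both alkenes meet one partner, `CC[C:5]#[N+:2][CH2-:4]`, with a bare methylene end at C4 and an ethyl group on C5. For the pentafluoroethyl member the whole step is drawn as `CC[C:5]#[N+:2][CH2-:4].FC(F)(F)C(F)(F)[CH:6]=[CH2:9]>>CC[C:5]1=[N:2][CH2:4][CH2:9][C@@H:6]1C(F)(F)C(F)(F)F`. Two bonds form, C5-C6 and C4-C9. The product `CCC1=NCC[C@@H]1C(F)(F)C(F)(F)F` is a five-membered ring holding one nitrogen, and the methylseleno member gives `CCC1=NCC[C@@H]1[Se]C`. The group that changes therefore stands directly on an atom that takes on a new bond.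

The forecaster reasoned that C4 would be the nucleophilic end (probably a mistake, since in a simple nitrile ylide that end is usually the nitrile carbon, here C5) and would bond to C9, and that negative charge would be pushed toward C6. It reasoned that the barrier would then depend mainly on how well the group on C6 accepts that charge. The forecaster expected the pentafluoroethyl group to pull charge strongly through its many carbon-fluorine bonds. The forecaster thought the lone pair on selenium would donate in the wrong direction, and that the methylseleno group could not match a perfluoroalkyl group in pulling charge. The forecaster expected the pentafluoroethyl member to have the lower barrier, and it guessed a size for the gap as well.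

Energies are given in electronic energy at ωB97M-V/def2-TZVP//B3LYP-D3(BJ)/def2-SVP in the gas phase and a barrier is counted from the separated molecules, unless something else is named. The blind forecast that the pentafluoroethyl member would have the lower barrier holds: the barrier in electronic energy above the separated molecules at ωB97M-V/def2-TZVP//B3LYP-D3(BJ)/def2-SVP in the gas phase for the methylseleno member, 4.1 kcal/mol, is higher than that for the pentafluoroethyl member, -0.9 kcal/mol. On the gap itself, the blind forecast of 2.5 kcal/mol for the gap by which the pentafluoroethyl member would lie below the other, both barriers taken in electronic energy above the separated molecules at ωB97M-V/def2-TZVP//B3LYP-D3(BJ)/def2-SVP in the gas phase, came out 2.5 kcal/mol too small. Going from one group to the other on C6, the barrier in electronic energy above the separated molecules at ωB97M-V/def2-TZVP//B3LYP-D3(BJ)/def2-SVP in the gas phase of the pentafluoroethyl member lies 5.0 kcal/mol below that of the methylseleno member.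

The transition states come next. The changed group stands on C6. The bond to ask about next is C5-C6. C5-C6 at the transition state of the pentafluoroethyl member, 2.50 Å, is longer than that bond at the transition state of the methylseleno member, 2.46 Å. Then comes the bond at the methylene end of the alkene. C4-C9 at the transition state of the methylseleno member, 2.48 Å, is shorter than that bond at the transition state of the pentafluoroethyl member, 2.54 Å. Reading along each structure in turn, C4-C9 at the transition state of the pentafluoroethyl member, 2.54 Å, is longer than C5-C6, 2.50 Å, and C5-C6 at the transition state of the methylseleno member, 2.46 Å, and C4-C9, 2.48 Å, are about the same.

How evenly do the two new bonds come on? By bond order is meant the Wiberg bond order in the IAO basis, by charge the IAO charge, at B3LYP-D3(BJ)/def2-SVP. C4-C9 and C5-C6 are about equally far along at the transition state of the pentafluoroethyl member, and C4-C9 and C5-C6 are about equally far along at the transition state of the methylseleno member. The transition state is early in both members.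

What sits on the reacting carbons? At the carbon carrying the group, the charge on C6 at the transition state of the pentafluoroethyl member, -0.21 e, is more positive than that at the transition state of the methylseleno member, -0.28 e. The two members are about the same in the charge on C5, the charge on C4 and the charge on C9, all at the transition state.

Where does the step end? Once the ring has closed, the reaction energy in electronic energy between the separate, relaxed molecules of the two sides at ωB97M-V/def2-TZVP//B3LYP-D3(BJ)/def2-SVP in the gas phase for the methylseleno member, -79.5 kcal/mol, and that for the pentafluoroethyl member, -80.1 kcal/mol, are about the same. The comparison closes on one further pair of barriers, where the barrier in electronic energy above the separated molecules at B3LYP-D3(BJ)/def2-SVP in the gas phase for the pentafluoroethyl member, -4.7 kcal/mol, is lower than that for the methylseleno member, 1.8 kcal/mol.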